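Which groups sit on and next to the reacting atoms? The step as drawn is `COCc1ccc[c:8]([C:5](=O)[N:4]=[N+:3]=[N-:1])c1>>COCc1ccc[c:8]([N:4]=[C:5]=O)c1.[N:3]#[N:1]`. Its one reactant, `COCc1ccc[c:8]([C:5](=O)[N:4]=[N+:3]=[N-:1])c1`, is an acyl azide on a benzene ring. The ring carbon C8 carries the carbonyl carbon C5, and each of the two ring neighbours of C8 carries a hydrogen. C5 bears a doubly bonded oxygen and the nitrogen chain N4, N3, N1. A methoxymethyl group stands on the six-membered ring, meta to C8: a methylene attached to the ring, then an oxygen, then a methyl.

How are the charges drawn in that nitrogen chain? N3 carries a formal positive charge and N1 a formal negative one. N4 carries no formal charge, and its two neighbours are C5 and N3.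

What stands at the other end of the arrow? Two molecules: `COCc1cccc(N=C=O)c1`, an aryl isocyanate, and `N#N`, dinitrogen. Neither carries a formal charge on any atom.

The step drawn here, read from left to right, is a Curtius rearrangement.

Which bonds are made and which are lost? One bond forms, C8-N4, and two break, C8-C5 and N4-N3. The ring carbon C8 thus trades its bond to carbon for a bond to nitrogen, and N4 gives up its bond to N3 in the same step.

What becomes of the bonds that stay in place? C5-N4 rises to a double bond. N3-N1 is drawn double in the azide and triple in the dinitrogen, and that pair of atoms leaves with no bond to the rest of the molecule.

What does each reacting atom bear at the end? C5 is left with two neighbours, its oxygen and N4, and it has no bond to carbon. The carbon-oxygen double bond stands as drawn on both sides of the arrow. N4 also has two neighbours, C8 and C5. C8 remains a member of the ring, with the same two ring neighbours. The methoxymethyl group keeps every one of its bonds as drawn, and it stands meta to C8 in the product as well.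

Counted from the minimum at the reactant end of the path, the energies are electronic, at B3LYP-D3(BJ)/def2-SVP in the gas phase; how far a bond has come is measured by the share made of its change in Wiberg bond order from end to end of the path.

The barrier comes to 40.9 kcal/mol, the reaction energy to -47.0 kcal/mol.

At the saddle point C8-N4 measures 2.12 Å (bond order 0.18), C8-C5 measures 1.56 Å (bond order 0.80) and N4-N3 measures 1.77 Å (bond order 0.51).

On the mean the three forming and breaking bonds have come 34% of their way at the saddle point; the 165 steps of its class computed alike show a median of 35%, eight of ten between 33% and 36%: this step lies at the lower edge of that span, within a point of its end.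

Halved at the median of their reaction energies, -47.7 kcal/mol, these steps show a median of 35% at the saddle points of the more downhill half and of 35% in the other half: within a point of each other: in this class the two halves do not part; this step is of the less downhill half.

Three classes computed alike, in the order of their median reaction energies, each with that median and with the median of how far the bonds have come at its saddle points: this step's class, 165 steps: -47.7 kcal/mol, 35%; a Wolff rearrangement, 90 steps: -23.2 kcal/mol, 40%; a Diels-Alder reaction of an azine with an alkene, 210 steps: -7.0 kcal/mol, 42%.

A next step of this step's class has 2 points to allow for around the class's median: eight of ten or more of its steps keep within that. With the geometries unchanged, a better level, ωB97M-V/def2-TZVP, gives this step a barrier of 31.8 kcal/mol and a reaction energy of -55.0 kcal/mol. At ωB97M-V/def2-TZVP the median reaction energy for this step's class would be about -56 kcal/mol in place of -47.7 kcal/mol. At ωB97M-V/def2-TZVP the median reaction energy for the Wolff rearrangement would be about -33 kcal/mol in place of -23.2 kcal/mol. At ωB97M-V/def2-TZVP the median reaction energy for the Diels-Alder reaction of an azine with an alkene would be about -13 kcal/mol in place of -7.0 kcal/mol.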